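Question: for the ring closure `CN(N)[NH:5]/[CH:3]=[C:7](\C)C#N>>CN(N)[N@@H+:5]1[CH-:3][C@:7]1(C)C#N`, how does the barrier move when the level of theory changes while the geometries stay as they were optimised?

The bonds change in a ring of three atoms at the saddle point: N5, C3 and C7. In the reactant `CN(N)[NH:5]/[CH:3]=[C:7](\C)C#N`, N5 carries a hydrogen and is bonded to C3, and C3 is drawn with a double bond to C7. C7 also carries a methyl group and a cyano group, and N5 is attached to a second nitrogen that bears a methyl group and an amino group. In this step the bond N5-C7 forms. N5 was already joined to C3 and C3 to C7, so a ring closes. In the product `CN(N)[N@@H+:5]1[CH-:3][C@:7]1(C)C#N`, N5 carries a formal positive charge and C3 a formal negative charge. C7-C3 drops to a single bond. The side groups are the same on both sides of the arrow.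

The saddle point and the minima on both sides were optimised at B3LYP-D3(BJ)/def2-SVP in the gas phase. The other levels are single points on those geometries. Two questions are open. By how much does the barrier move on going from the geometry's own level to each of the other levels? And how high is the barrier at each of them?

A convention comes ahead of the energies: what follows is electronic energy at B3LYP-D3(BJ)/def2-SVP in the gas phase wherever nothing else is named, with each barrier counted from the minimum at the reactant end of the path.

The shifts are taken one level at a time. For the hop to the level that comes next, in electronic energy in the gas phase, the change from B3LYP-D3(BJ)/def2-SVP to M06-2X/def2-TZVP//B3LYP-D3(BJ)/def2-SVP moves the barrier, counted from the minimum at the reactant end of the path, by 0.7 kcal/mol, which counts as about the same. For the remaining level, in electronic energy in the gas phase, the change from B3LYP-D3(BJ)/def2-SVP to ωB97M-V/def2-TZVP//B3LYP-D3(BJ)/def2-SVP lowers the barrier, counted from the minimum at the reactant end of the path, by 1.9 kcal/mol.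

Now the heights themselves, in the same order of levels. The calculation gives that on the geometries optimised at B3LYP-D3(BJ)/def2-SVP, the saddle point's and those of the minima on both sides, the barrier in electronic energy above the minimum at the reactant end of the path in the gas phase comes to 85.2 kcal/mol at B3LYP-D3(BJ)/def2-SVP, 84.6 kcal/mol at M06-2X/def2-TZVP and 83.3 kcal/mol at ωB97M-V/def2-TZVP.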